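The bonds to be made and broken, with their atom labels, stand in the reaction as drawn: `N[C:9](N)=[N:2]O.C[CH:5]=[CH2:4]>>C[C@H:5]1[N:2](O)[C:9](N)(N)[CH2:4]1`. A class here gathers steps in which the same bonds change; in this step a carbon-carbon bond forms, a carbon-nitrogen bond forms, a carbon-carbon double bond becomes a single bond and a carbon-nitrogen double bond becomes a single bond; its fellow members are steps that start from two molecules, from a public data set, recomputed here. Membership goes by the changing bonds and by which of them share an atom, not by what else the molecules bear; the largest member has 10 non-hydrogen atoms.

Hydroxyguanidine, `N[C:9](N)=[N:2]O`, has C9 bonded to three nitrogen atoms: two amino groups and N2, which is joined to C9 by a double bond and carries a hydroxy group. Propene, `C[CH:5]=[CH2:4]`, has a double bond between C5 and C4; C4 is the methylene end, with two hydrogens, and C5 bears one hydrogen and the methyl group. Two bonds form, each joining an atom of one molecule to an atom of the other: C4-C9 links the methylene end to the carbon of hydroxyguanidine, and C5-N2 links the methyl-bearing carbon to the nitrogen that carries the hydroxy group. C5-C4 drops to a single bond, and C9-N2 drops to a single bond; neither pair of atoms comes apart. At the saddle point the reacting atoms C4, C5, N2 and C9 form a ring of four atoms. The product, `C[C@@H:5]1[CH2:4][C:9](N)(N)[N:2]1O`, is an azetidine, and its four-membered ring is closed by the two new bonds. In it C9 bears two amino groups beside its ring bonds, N2 bears the hydroxy group, and C5 is a stereocentre as drawn, bearing the methyl group.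

One level throughout, B3LYP-D3(BJ)/def2-SVP, geometries and harmonic frequencies included; 298.15 K, ideal gases at 1 atm each; in this class two molecules meet at the saddle point; each barrier is taken from the separated molecules. A Gibbs free energy of activation adds to the electronic barrier the changes in zero-point energy, thermal enthalpy and, times minus the temperature, entropy. +12.1 kcal/mol: that is the correction of this step, whose barrier is 55.3 kcal/mol in electronic energy and 67.4 kcal/mol in free energy. Two molecules become one unit at the saddle point, so free motion turns into vibration: the entropy term alone comes to +12.7 kcal/mol. Counted over 82 of the class's steps, the correction has a median of +13.4 kcal/mol; the middle four fifths reach from +12.1 kcal/mol to +14.4 kcal/mol; the step told here lies at the lower end of that range. With 13.4 kcal/mol added, the electronic barrier met the barrier in free energy within 1.3 kcal/mol in at least four of five counted steps; the same serves for a further step of the class. On this step the rule predicts 68.7 kcal/mol, the calculation finds 67.4 kcal/mol, 1.3 kcal/mol away, inside the margin.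

How often such an estimate holds was counted on some computed cases of the class; for further cases it may hold less often.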